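The question is what barrier and what reaction energy the step `C[S@:8](=O)[O:4][CH2:2][C:3]#[C:7]C1CC1>>C[S@:8](=O)(=[O:4])[C:7](C1CC1)=[C:3]=[CH2:2]` has at each of several levels of theory.

C7-S8 has to be made and C2-O4 has to be broken. In the reactant, S8 carries a methyl group, an oxo oxygen and O4, and O4 is joined to the methylene carbon C2. C2 is joined to C3, C3 is triple-bonded to C7, and C7 bears the cyclopropyl ring. In the product, S8 holds its methyl group, both oxygens and C7. As drawn, O4-S8 rises to a double bond, C3-C2 rises to a double bond and C7-C3 drops to a double bond, so C2, C3 and C7 make up an allene. As drawn, from left to right, this step is a [2,3] rearrangement of a propargyl sulfinate to an allenyl sulfone.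

At the saddle point the reacting atoms form a ring of five atoms. That saddle point and the minima on both sides were optimised at B3LYP-D3(BJ)/def2-SVP, and every other level here is a single point on those structures. What difference does the dispersion term make to the barrier? What difference does the basis set make, and what difference does a change of functional and basis set at once make? And what reaction energy goes with each level?

Energies are given in electronic energy at B3LYP-D3(BJ)/def2-SVP in the gas phase, unless something else is named, and a barrier is counted from the reactant at its lowest located minimum. For the dispersion term, at B3LYP-D3(BJ)/def2-SVP, in electronic energy, the D3(BJ) dispersion term lowers the barrier, counted from the reactant at its lowest located minimum, by 2.9 kcal/mol. For the basis set, with the dispersion term kept, going from B3LYP-D3(BJ)/def2-SVP to B3LYP-D3(BJ)/6-31G(d)//B3LYP-D3(BJ)/def2-SVP, in electronic energy in the gas phase, lowers the barrier, counted from the reactant at its lowest located minimum, by 2.9 kcal/mol. With that basis set and the dispersion term left out, going from B3LYP-D3(BJ)/def2-SVP to B3LYP/6-31G(d)//B3LYP-D3(BJ)/def2-SVP, in electronic energy in the gas phase, moves the barrier, counted from the reactant at its lowest located minimum, by 0.0 kcal/mol, which counts as about the same. For a change of both functional and basis set, going from B3LYP-D3(BJ)/def2-SVP to M06-2X/6-31G(d)//B3LYP-D3(BJ)/def2-SVP, in electronic energy in the gas phase, raises the barrier, counted from the reactant at its lowest located minimum, by 6.4 kcal/mol.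

Now the barriers themselves, in the same order of levels. In the calculation, the step starts from a 34.3 kcal/mol barrier in electronic energy above the reactant at its lowest located minimum at B3LYP-D3(BJ)/def2-SVP in the gas phase. With the dispersion term left out, the step has a 37.2 kcal/mol barrier in electronic energy above the reactant at its lowest located minimum at B3LYP/def2-SVP//B3LYP-D3(BJ)/def2-SVP in the gas phase. Next comes a 31.4 kcal/mol barrier in electronic energy above the reactant at its lowest located minimum at B3LYP-D3(BJ)/6-31G(d)//B3LYP-D3(BJ)/def2-SVP in the gas phase. Then comes a 34.3 kcal/mol barrier in electronic energy above the reactant at its lowest located minimum at B3LYP/6-31G(d)//B3LYP-D3(BJ)/def2-SVP in the gas phase. The same saddle point has a 40.7 kcal/mol barrier in electronic energy above the reactant at its lowest located minimum at M06-2X/6-31G(d)//B3LYP-D3(BJ)/def2-SVP in the gas phase. One further functional remains, and it brings a 35.3 kcal/mol barrier in electronic energy above the reactant at its lowest located minimum at PBE0-D3(BJ)/def2-SVP//B3LYP-D3(BJ)/def2-SVP in the gas phase.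

The reaction energies come in that order too. The geometry's own level gives a 0.8 kcal/mol reaction energy in electronic energy between the separate, relaxed molecules of the two sides at B3LYP-D3(BJ)/def2-SVP in the gas phase. With the dispersion term left out, the step has a 4.3 kcal/mol reaction energy in electronic energy between the separate, relaxed molecules of the two sides at B3LYP/def2-SVP//B3LYP-D3(BJ)/def2-SVP in the gas phase. Next comes a -3.7 kcal/mol reaction energy in electronic energy between the separate, relaxed molecules of the two sides at B3LYP-D3(BJ)/6-31G(d)//B3LYP-D3(BJ)/def2-SVP in the gas phase. Then comes a -0.2 kcal/mol reaction energy in electronic energy between the separate, relaxed molecules of the two sides at B3LYP/6-31G(d)//B3LYP-D3(BJ)/def2-SVP in the gas phase. The step also has a 0.1 kcal/mol reaction energy in electronic energy between the separate, relaxed molecules of the two sides at M06-2X/6-31G(d)//B3LYP-D3(BJ)/def2-SVP in the gas phase. The remaining functional brings a -2.8 kcal/mol reaction energy in electronic energy between the separate, relaxed molecules of the two sides at PBE0-D3(BJ)/def2-SVP//B3LYP-D3(BJ)/def2-SVP in the gas phase. Outside that comparison, ωB97M-V/def2-TZVP, which benchmarks usually find more accurate, gives this step a barrier of 34.3 kcal/mol and a reaction energy of -12.0 kcal/mol on the same geometries. In electronic energy the step is therefore downhill, not uphill.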